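`C/[C:5](C1OCCO1)=[S+:3]\[O-:7].O=C[CH:2]=[CH2:4]>>C[C@@:5]1(C2OCCO2)[S:3][O:7][C@H:2](C=O)[CH2:4]1`

`C/[C:5](C1OCCO1)=[S+:3]\[O-:7].FC(F)(F)[CH:2]=[CH2:4]>>C[C@@:5]1(C2OCCO2)[S:3][O:7][C@H:2](C(F)(F)F)[CH2:4]1`

The pair shown is made of two reactions of a single class: from left to right as drawn, a 1,3-dipolar cycloaddition of a sulfine (a thiocarbonyl oxide) to an alkene each time.

The formyl member and the trifluoromethyl member share one left-hand molecule, the sulfine. In it, C5 is doubly bonded to S3 and S3 carries O7, with a formal positive charge on S3 and a formal negative charge on O7. C5 also bears a methyl group and a saturated five-membered ring with two oxygen atoms, attached through the carbon between those oxygens. The partner on the left-hand side of each member is an alkene, with a methylene end C4 doubly bonded to C2. The right-hand side of each member is one neutral molecule, a five-membered ring running C5, S3, O7, C2, C4 and back to C5. Two bonds are new there: C5-C4 forms between the sulfine carbon and the methylene end, and O7-C2 forms between the oxygen and the substituted alkene carbon. C5-S3 drops to a single bond, and C4-C2 drops to a single bond; no pair of atoms bonded on the left-hand side is parted on the right-hand side. The formal charges are gone. The one group changed is the substituent on C2: a formyl group in the formyl member, a trifluoromethyl group in the trifluoromethyl member. On both sides it sits directly on C2, an atom whose bonds change: on the left-hand side an alkene carbon, on the right-hand side a ring carbon bonded to O7 and C4.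

Structures are not part of the comparison: reactants and products are those of B3LYP-D3(BJ)/def2-SVP, and so are the harmonic frequencies; for both members the reaction energy is taken between the separate, relaxed molecules of the two sides, right-hand side less left-hand side; lower means further towards the negative; at 1.0 kcal/mol or less apart, two reaction energies are too close to call; only the kind of energy changes; level and medium stay B3LYP-D3(BJ)/def2-SVP and the gas phase; in the free energies the temperature is 298.15 K and each molecule is an ideal gas at 1 atm; where two molecules become one, the free motion of two is traded for vibration in one, and the entropy so lost puts the reaction energy in free energy above the electronic one. In electronic energy the formyl member shows a reaction energy of -41.8 kcal/mol, the trifluoromethyl member one of -44.7 kcal/mol: a difference of 2.9 kcal/mol, and the trifluoromethyl member lies lower. For the reaction energy in free energy the calculation returns -22.2 kcal/mol for the formyl member and -25.8 kcal/mol for the trifluoromethyl member, so that the trifluoromethyl member lies 3.6 kcal/mol lower. The trifluoromethyl member's reaction energy less the formyl member's equals the energy of an exchange on paper, in which the trifluoromethyl member's reaction runs forwards and the formyl member's backwards. The formyl member's reaction energy shifts by +19.6 kcal/mol between electronic energy and free energy; the trifluoromethyl member's shifts by +18.9 kcal/mol: the difference goes from -2.9 kcal/mol to -3.6 kcal/mol, a change of 0.7 kcal/mol. From 376 reactions of this class 480 pairs were formed and counted: the median shift of a reaction energy is 18.6 kcal/mol in size, the median change of a difference 0.5 kcal/mol; eight in ten differences change by 1.0 kcal/mol or less; ranking is possible in electronic energy for 374 pairs: in free energy the ranking comes out the same in 337, opposite in none, too close to call in 37; this pair is part of that count. If a further pair from the class is to be judged, no correction is applied: the difference in electronic energy is taken over in free energy, and eight times out of ten that misses by 1.0 kcal/mol or less; the lower member stays the lower in 337 of 374 pairs that can be ranked; single reaction energies are shifted at least twice as much, 18.6 kcal/mol against 0.5 kcal/mol in the median; the counts compare one setting with the other and give no verdict on the harmonic treatment. The rule, applied to this pair, misses by 0.7 kcal/mol, within the 1.0 kcal/mol allowed; in electronic energy as in free energy, the lower reaction energy belongs to the trifluoromethyl member.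

How often such an estimate holds was counted on some computed cases of the class; for further cases it may hold less often.

The def2-SVP basis is too small for the bonds of oxidised sulfur. B3LYP-D3(BJ)/def2-SVP puts the electronic reaction energies too low: on the same geometries ωB97M-V/def2-TZVP gives -34.0 kcal/mol for the formyl member and -36.6 kcal/mol for the trifluoromethyl member.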